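The forecaster thought at once of a single pericyclic event, in which all six reacting atoms would move in one motion and no intermediate would appear.

What do the structures themselves say? The reactant `CO/[CH:7]=[CH:3]/[O:8][CH2:1]/[CH:4]=[CH:9]/C` is a chain in which O8 links the carbon C3 of one double bond to the methylene carbon C1 next to another double bond. In the product `CO[C@@H:7]([C@@H:9](C)[CH:4]=[CH2:1])[CH:3]=[O:8]` the bond C7-C9 is new and the bond O8-C1 is lost. C3-O8 rises to a double bond, and C1-C4 rises to a double bond as well. C7-C3 drops to a single bond, and so does C4-C9. C7 bears a methoxy group and C9 bears a methyl group. The reacting atoms form a ring of six atoms at the transition state, and its shape is a boat.

How high should the barrier be? The forecaster reasoned from the barrier it assumed for the unsubstituted parent system. It expected the methoxy group on C7 to act as a donor that would stabilise positive character on the vinyl part and so take something off that reference, but it probably mistook the polarity, since in such a rearrangement the vinyloxy part is usually enolate-like and the positive character lies on the allyl part. The methyl group on C9 was thought to do little electronically. The boat should cost eclipsing and orbital overlap compared with a chair, and the forecaster judged that this penalty would about cancel the donor's help or outweigh it.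

How long should the two bonds be at the saddle point? The forecaster expected the donor to push the geometry toward a more dissociative arrangement. It therefore guessed a long distance for the forming carbon-carbon bond, and it guessed a moderately stretched carbon-oxygen bond.

Where on the path should the saddle point lie? The forecaster assumed that breaking and forming would both have gone roughly equally far, and it concluded that the transition state should be called central.

Now the geometry of the optimised saddle point, beginning with the new bond. The carbon-carbon contact stands with C7-C9 at 2.52 Å at the transition state, against C7-C9 at 1.55 Å at the product end of the path. The blind forecast of 2.30 Å for C7-C9 at the transition state came out 0.22 Å too short.

The other bond is the one from oxygen to the methylene carbon. It starts with O8-C1 at 1.42 Å at the reactant end of the path, and the saddle point has O8-C1 at 2.10 Å at the transition state. On this distance, the forecast of 1.95 Å for O8-C1 came out 0.15 Å too short, which counts as a hit.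

How far have the two bonds come in terms of bond order? A word on definitions is needed here: charges are IAO charges and bond orders are Wiberg bond orders in the IAO basis, at B3LYP-D3(BJ)/def2-SVP. The calculation finds a bond order of 0.23 for C7-C9 at the transition state and a bond order of 0.32 for O8-C1. Counted as progress, C7-C9 has covered 24% of the way to its product bond order, while O8-C1 has covered 67% of the way to its product bond order. Breaking has thus gone further than forming, contrary to the forecaster's guess of roughly equal progress. As a mean, the two forming and breaking bonds have made 45% of their change in bond order on average. That leads to the position of the saddle point on the path: the blind forecast that the transition state would be central holds: the transition state is central.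

What remains is the height of the climb. The convention comes first: unless something else is named, an energy here is a free energy (low modes after Grimme, 1 M) at ωB97M-V/def2-TZVP on geometries from B3LYP-D3(BJ)/def2-SVP in the gas phase, and a barrier is counted from the minimum at the reactant end of the path. For this boat-shaped saddle point the computed result is a barrier in free energy (low modes after Grimme, 1 M) above the minimum at the reactant end of the path at ωB97M-V/def2-TZVP//B3LYP-D3(BJ)/def2-SVP in the gas phase that comes to 31.8 kcal/mol. The blind forecast of 34.0 kcal/mol for the barrier in free energy (low modes after Grimme, 1 M) above the minimum at the reactant end of the path at ωB97M-V/def2-TZVP//B3LYP-D3(BJ)/def2-SVP in the gas phase came out 2.2 kcal/mol too high.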